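Given the step `O=c1o[cH:9][cH:3][cH:6][cH:2]1.C/[CH:7]=[CH:4]/C=O>>C[C@H:7]1[C@H:9]2OC(=O)[C@H:2]([CH:6]=[CH:3]2)[C@@H:4]1C=O`, the forecaster thought at once of the six-membered lactone ring as a four-carbon diene and of the alkene of the unsaturated aldehyde as the two-carbon partner. The step drawn here, read from left to right, is a Diels-Alder reaction of a 2-pyrone with an alkene. Partner A is `O=c1[cH:2][cH:6][cH:3][cH:9]o1`, which bears C2, C3, C6 and C9, and partner B is `C/[CH:7]=[CH:4]/C=O`, which bears C4 and C7. Read off the drawing, two bonds form, C2-C4 and C9-C7. In the bridged bicyclic product C6-C3 rises to a double bond, while C2-C6, C3-C9 and C4-C7 drop to single bonds. No bond breaks. C9 is bonded to the ring oxygen, and C2 is bonded to the carbon of the lactone carbonyl. C7 carries the methyl group, and C4 carries the aldehyde group.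

The forecaster reasoned that the two ends of the diene would differ. It mistakenly expected the lone pair of the ring oxygen to push electron density onto C9 and make that end the nucleophilic one, whereas that lone pair makes the far end, C2, nucleophilic. It thought, also mistakenly, that C2 would be electron-poor beside the lactone carbonyl; the electron-poor end is in fact C9. On the alkene side it reasoned that the aldehyde group would make C7 the electrophilic site. From its reversed picture of the diene, the forecaster concluded that C9 and C7 would be the natural match, and it expected that bond to run ahead of C2-C4 at the saddle point. The forecaster judged that the methyl group on C7 would lengthen C9-C7 a little but would leave that ordering intact. For the height of the climb, the forecaster reasoned that the ring would have to pay for giving up its delocalization; it reasoned too that a single activating group on the alkene would give limited help. The forecaster pictured a transition state of central character, with one bond partly made and the other still long.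

The calculation locates a saddle point with a single imaginary frequency of 535i cm-1, and the path has a single stage. Geometry is the first thing to examine at this point. The optimised structure has C2-C4 measuring 2.44 Å at the transition state. The forecast of 2.45 Å for C2-C4 was 0.01 Å too long, which counts as a hit. The same structure has C9-C7 measuring 2.00 Å. The forecast of 2.15 Å for C9-C7 was 0.15 Å too long, which counts as a hit. The path ends with C2-C4 measuring 1.57 Å at the product end of the path and C9-C7 measuring 1.55 Å.

Lengths alone leave open how far each bond has changed, and the electronic structure of the saddle point speaks to that question. For this purpose, by bond order is meant the Wiberg bond order in the IAO basis, by charge the IAO charge, at B3LYP-D3(BJ)/def2-SVP. The two new contacts carry a bond order of 0.27 for C2-C4 at the transition state and a bond order of 0.49 for C9-C7. Inside the ring, the same point shows a bond order of 1.49 for C6-C3, a bond order of 1.39 for C2-C6 and a bond order of 1.29 for C3-C9. The alkene bond of partner B has a bond order of 1.35 for C4-C7. C2-C4 has covered 29% of the way to its product bond order, and C9-C7 has covered 51% of the way to its product bond order. On average the two forming bonds stand at 40% of their change in bond order. In the motion across the saddle point, C2-C4 makes up 18% of the stretching of the two forming bonds in the imaginary mode, and C9-C7 makes up 82% of the stretching of the two forming bonds in the imaginary mode. As to the position of the saddle point along the path, the blind forecast that the transition state would be central does not hold: the saddle point is early.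

The frontier orbitals of the separated molecules come next. Partner A has the HOMO of partner A at -6.7 eV at B3LYP-D3(BJ)/def2-SVP and the LUMO of partner A at -1.9 eV at B3LYP-D3(BJ)/def2-SVP. Partner B has the HOMO of partner B at -6.9 eV at B3LYP-D3(BJ)/def2-SVP and the LUMO of partner B at -1.8 eV at B3LYP-D3(BJ)/def2-SVP. Between the two molecules, the gap from the HOMO of partner A to the LUMO of partner B at B3LYP-D3(BJ)/def2-SVP, 4.9 eV, and the gap from the HOMO of partner B to the LUMO of partner A at B3LYP-D3(BJ)/def2-SVP, 5.0 eV, are about the same.

The energies remain, and they need a convention. Energies are given in electronic energy with zero-point energy at ωB97M-V/def2-TZVP//B3LYP-D3(BJ)/def2-SVP in the gas phase and a barrier is counted from the separated molecules, unless something else is named. Across the whole step the calculation finds a reaction energy of -22.0 kcal/mol in electronic energy with zero-point energy between the separate, relaxed molecules of the two sides at ωB97M-V/def2-TZVP//B3LYP-D3(BJ)/def2-SVP in the gas phase. Splitting the saddle point into its two distorted molecules offers a first view of the climb: the 23.4 kcal/mol of electronic energy to distort partner A, the 15.1 kcal/mol of electronic energy to distort partner B and the electronic interaction energy of -24.0 kcal/mol between them add up to the barrier of 14.5 kcal/mol in electronic energy above the separated molecules at B3LYP-D3(BJ)/def2-SVP in the gas phase. Of the two costs, the electronic distortion energy of partner B at B3LYP-D3(BJ)/def2-SVP in the gas phase, 15.1 kcal/mol, is smaller than that of partner A, 23.4 kcal/mol. A continuum medium is one further question for the same structures. At B3LYP-D3(BJ)/def2-SVP, in electronic energy, the SMD (solvation model based on density) continuum model of toluene in place of the gas phase raises the barrier, counted from the separated molecules, by 1.1 kcal/mol. At B3LYP-D3(BJ)/def2-SVP, in electronic energy, the SMD (solvation model based on density) continuum model of acetonitrile in place of the gas phase raises the barrier, counted from the separated molecules, by 1.2 kcal/mol. Back in the gas phase, the remaining question is the height of the barrier across the methods. Level after level on the same structures (the saddle point and the minima on both sides, from B3LYP-D3(BJ)/def2-SVP), the barrier in electronic energy with zero-point energy above the separated molecules in the gas phase reads 16.3 kcal/mol at B3LYP-D3(BJ)/def2-SVP, 20.5 kcal/mol at M06-2X/def2-TZVP, 21.5 kcal/mol at ωB97X-D/6-311+G(d,p), 23.7 kcal/mol at ωB97X-D/def2-TZVP and 20.8 kcal/mol at ωB97M-V/def2-TZVP. The blind forecast of 22.0 kcal/mol for the barrier in electronic energy with zero-point energy above the separated molecules at ωB97M-V/def2-TZVP//B3LYP-D3(BJ)/def2-SVP in the gas phase was 1.2 kcal/mol too high, which counts as a hit.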